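The problem as it is set: take the step `C[C@@:2]1([C:8](N)=O)[C:7](=O)[C@H:1]1N>>C/[C:2]([C:7](=O)[C:8](N)=O)=[CH:1]\N`, in which a three-membered ring with a ketone in it gives an open chain. How high is the barrier, and how long are C7-C1, C8-C2 and C7-C8 at the transition state? The convention for the answer is this: what follows is electronic energy at B3LYP-D3/TZVP in the gas phase wherever nothing else is named, with each barrier counted from the reactant as the data set optimised it on its own. Bond orders and charges are ours, at B3LYP-D3(BJ)/def2-SVP on the geometries of the RGD1 data set; the energies are that set's own, at B3LYP-D3/TZVP; the set assigned the saddle point to this reaction with a trained classifier, and it reports no path followed from it at a DFT level. The data set lists this step in the opposite direction: the side told here as the reactant is the one that it lists as the product, and the barrier told here is counted from the data set's own energies of the saddle point and of that side.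

What has to be known to begin with? Only what the drawn structures show. In the reactant `C[C@@:2]1([C:8](N)=O)[C:7](=O)[C@H:1]1N` the ring is made of C1, C2 and C7. C7 is the ring carbonyl carbon, C1 bears the amino group and a hydrogen, and C2 bears a methyl group and the carboxamide carbon C8. In the product `C/[C:2]([C:7](=O)[C:8](N)=O)=[CH:1]\N` there is no ring. Between these two pictures C7-C1 breaks, C8-C2 breaks, and C7-C8 forms. C2-C1 rises to a double bond. The bond between C2 and C7 stands in both pictures, so the carboxamide carbon changes its place from C2 to the neighbouring C7. The four reacting atoms C1, C2, C7 and C8 form a ring of four atoms at the transition state.

What would a solver without a computer say about the height of the barrier? The forecaster reasoned that the amino nitrogen would steady positive character growing at C1 as C7-C1 stretched. It reasoned that the carbonyl oxygen on C7 would take up electron density, so that the opening should be eased from both ends. The forecaster thought that the carboxamide carbon would shift naturally toward C7. It expected a strongly energy-releasing step and, from that, a transition state of middling height, with some cost expected for bending C8 into a bridge over C2 and C7.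

How much energy does the step release? The calculation gives a reaction energy in electronic energy at B3LYP-D3/TZVP in the gas phase (between the molecules of the two sides, each as the data set optimised it on its own) that comes to -39.4 kcal/mol. How high is the climb, then? The calculation gives a barrier in electronic energy at B3LYP-D3/TZVP in the gas phase (above the reactant as the data set optimised it on its own) that comes to 57.1 kcal/mol. On the barrier: the blind forecast of 28.0 kcal/mol for the barrier in electronic energy at B3LYP-D3/TZVP in the gas phase (above the reactant as the data set optimised it on its own) came out 29.1 kcal/mol too low. For the way back the calculation gives a reverse barrier in electronic energy at B3LYP-D3/TZVP in the gas phase (above the product as the data set optimised it on its own) that comes to 96.5 kcal/mol.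

Next, the geometry. The forecaster expected C7-C1 to be well stretched at the transition state but not gone. It pictured C8 as a bridge between its old and its new partner, and it expected the new bond to C7 to be the somewhat shorter of the two contacts because the developing charges should pull C8 over.

What does the saddle point show? The calculation finds C7-C1 at 1.68 Å and C8-C2 at 2.21 Å and C7-C8 at 2.02 Å at the transition state. On the ring bond: the forecast of 2.10 Å for C7-C1 came out 0.42 Å too long. On the new bond: the forecast of 2.02 Å for C7-C8 came out exactly right, which counts as a hit.

Lengths alone say nothing about how much bonding is left, and that needs a definition: bond orders are Wiberg bond orders in the IAO basis and charges are IAO charges, at B3LYP-D3(BJ)/def2-SVP on the data set's geometries. On the two breaking bonds the calculation finds that the bond order of C8-C2 at the transition state, 0.29, is smaller than that of C7-C1, 0.67. As shares of the whole change, C8-C2 has made 69% of its change in bond order at the transition state, and C7-C1 has made 30% of its change in bond order. For the migrating carbon and its two partners, at the transition state, C8-C2 is further along than C7-C8. What of the bond that is drawn double in the product? The calculation gives a C2-C1 bond order of 1.04 at the transition state. And where does the saddle point stand between the two sides? By the calculation, the three forming and breaking bonds have made 45% of their change in bond order on average, and the transition state is central.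

Answer: a barrier of 57.1 kcal/mol in electronic energy at B3LYP-D3/TZVP in the gas phase (above the reactant as the data set optimised it on its own); C7-C1 at 1.68 Å and C8-C2 at 2.21 Å and C7-C8 at 2.02 Å at the transition state.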